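`COC(=O)[C:8](C)=[N+:9]=[N-:5].N#C[C:3]#[CH:2]`

C8-C3 and N5-C2 are the two bonds a chemist has to make in `COC(=O)[C:8](C)=[N+:9]=[N-:5].N#C[C:3]#[CH:2]>>COC(=O)[C@:8]1(C)[N:9]=[N:5][CH:2]=[C:3]1C#N`. As drawn, from left to right, this step is a 1,3-dipolar cycloaddition of a diazo compound to an alkyne. On the left stands a diazo ester, with the ester group and a methyl group on C8, a formal plus charge on N9 and a formal minus charge on the end nitrogen, N5. Its partner is a small alkyne: C3 carries a cyano group, and C2 at the open end carries a hydrogen. On the right stands a single molecule, a ring of five atoms made from the carbon and both nitrogens of the diazo unit and the two alkyne carbons. The pairing as drawn puts the diazo carbon C8 on the cyano-bearing carbon C3, and the end nitrogen N5 on the hydrogen-bearing carbon C2. No atom leaves, and no link between two atoms is gone altogether. C8-N9 drops to a single bond. What was a triple bond in the alkyne, C3-C2, drops to a double bond. The formal charges on N9 and N5 are gone in the product. C8 now has four different groups on it. It is a stereocentre, and the drawing shows one of the two mirror-image forms. In this class two molecules become one; everything here is at B3LYP-D3(BJ)/def2-SVP in the gas phase, the geometries and harmonic frequencies too; a reaction energy here is the product side's energy less the reactant side's, taken between the separate, relaxed molecules of the two sides; each species counts as an ideal gas at 1 atm, 298.15 K. In electronic energy the reaction energy is -45.0 kcal/mol, in free energy -28.8 kcal/mol: this step's correction comes to +16.2 kcal/mol. By itself the entropy term is +13.6 kcal/mol: of two molecules' translation and rotation only one molecule's is left in the product; the rest of the correction, +2.6 kcal/mol, is zero-point energy and thermal enthalpy. For the 22,021 computed steps of whatever class in which two molecules become one, the largest with 28 non-hydrogen atoms, the middle one of the corrections is +18.1 kcal/mol; four in five stay between +16.1 kcal/mol and +19.7 kcal/mol; so a step of no known class is estimated by its electronic reaction energy plus 18.1 kcal/mol, with 2.0 kcal/mol as the margin. That count is mostly of cycloadditions, though, and a whole class of any kind can lie outside its margin, often at about 15 kcal/mol. For the 479 steps counted in this class alone the correction has a median of +17.6 kcal/mol and spans +15.8 kcal/mol to +19.3 kcal/mol in four cases of five; this step's own correction lies inside that range. Knowing the class sharpens the estimate: add 17.6 kcal/mol to the electronic reaction energy of a further step to reach the one in free energy, margin 1.8 kcal/mol, as far as that range reaches from the median; it is the correction's spread that the margin measures: how accurate the reaction energy is at this level is another matter. For this step the coarser estimate is -26.9 kcal/mol, the computed value -28.8 kcal/mol: 1.9 kcal/mol away, inside the coarser rule's margin of 2.0 kcal/mol. By the class's median, -45.0 kcal/mol plus 17.6 kcal/mol, the estimate for this step is -27.4 kcal/mol: a gap of 1.4 kcal/mol to the computed -28.8 kcal/mol, inside the class's margin of 1.8 kcal/mol; on this step the class's rule is the closer of the two.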